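Look at what sits on the reacting atoms of `CC(C)/[CH:6]=[N+:5](/C)[CH2-:8]`. C6 carries an isopropyl group and a hydrogen, and as drawn it is double-bonded to N5. N5 also carries a methyl group and C8. C8 is a bare methylene end with a formal negative charge, and N5 has the formal positive charge. Now take `Cl[C:9]#[CH:7]`. C9 carries the chlorine, C7 carries a hydrogen, and a triple bond joins them.

What can these two molecules do? Each end of one must bond to an end of the other, and a ring of five atoms closes that holds N5. There are two ways to line them up, and you need to keep them apart. In the substituted carbon at unsubstituted carbon path, C6-C7 and C8-C9 are the new bonds: `CC(C)/[CH:6]=[N+:5](/C)[CH2-:8].Cl[C:9]#[CH:7]>>CC(C)[C@H:6]1[N:5](C)[CH2:8][C:9](Cl)=[CH:7]1`. The product is `CC(C)[C@@H:6]1[CH:7]=[C:9](Cl)[CH2:8][N:5]1C`, with the chlorine on the ring carbon next to C8. In the substituted carbon at substituted carbon path, C6-C9 and C8-C7 are the new bonds: `CC(C)/[CH:6]=[N+:5](/C)[CH2-:8].Cl[C:9]#[CH:7]>>CC(C)[C@@H:6]1[N:5](C)[CH2:8][CH:7]=[C:9]1Cl`. Its product is `CC(C)[C@H:6]1[C:9](Cl)=[CH:7][CH2:8][N:5]1C`, with the chlorine on the ring carbon next to C6. In both, C6-N5 drops to a single bond, and the ring keeps a double bond between C7 and C9.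

Which path would you pick from the drawing alone? The forecaster reasoned that alkyl-bearing C6 would be the more nucleophilic end of its molecule. It reasoned that C7 would be the more electrophilic carbon of the alkyne. The forecaster thought that the leading bond should join these two atoms. It argued that joining C6 to C9 would press the isopropyl group against the chlorine. The forecaster expected that the substituted carbon at unsubstituted carbon path would have the lower barrier.

Unless something else is named, an energy here is an electronic energy at ωB97M-V/def2-TZVP on geometries from B3LYP-D3(BJ)/def2-SVP in the gas phase and a barrier is counted from the separated molecules. On the two barriers, the blind forecast that the substituted carbon at unsubstituted carbon path would have the lower barrier does not hold: the barrier in electronic energy above the separated molecules at ωB97M-V/def2-TZVP//B3LYP-D3(BJ)/def2-SVP in the gas phase on the substituted carbon at unsubstituted carbon path, -0.6 kcal/mol, and that on the substituted carbon at substituted carbon path, -0.2 kcal/mol, are about the same.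

What do the two transition states look like? At each one the reacting atoms form a ring of five atoms. Start with one path. The optimised structure shows lengths of 2.70 Å for C6-C7 and 2.55 Å for C8-C9 at the transition state of the substituted carbon at unsubstituted carbon path. By these lengths, the forecaster's guess that C6-C7 would be the leading bond does not hold. How far have those bonds come? By bond order is meant the Wiberg bond order in the IAO basis, at B3LYP-D3(BJ)/def2-SVP. Here C6-C7 stands at 12% of its change in bond order at the transition state of the substituted carbon at unsubstituted carbon path, and C8-C9 stands at 15% of its change in bond order. Now the rival structure, which shows lengths of 2.56 Å for C6-C9 and 2.66 Å for C8-C7 at the transition state of the substituted carbon at substituted carbon path. C6-C9 stands at 15% of its change in bond order, and C8-C7 stands at 15% of its change in bond order.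

Compared directly, the barrier in electronic energy above the separated molecules at ωB97M-V/def2-TZVP//B3LYP-D3(BJ)/def2-SVP in the gas phase of the substituted carbon at substituted carbon path and that of the substituted carbon at unsubstituted carbon path lie 0.4 kcal/mol apart, which counts as about the same. Can you name a path from these energies? The substituted carbon at unsubstituted carbon path and the substituted carbon at substituted carbon path lie too close to name a winner.

What, then, sets the two transition states apart? Take the distances again: C8-C9 at the transition state of the substituted carbon at unsubstituted carbon path, 2.55 Å, is shorter than C6-C7, 2.70 Å, and C8-C7 at the transition state of the substituted carbon at substituted carbon path, 2.66 Å, is longer than C6-C9, 2.56 Å. Bond order tells its own part: at the transition state of the substituted carbon at unsubstituted carbon path, C8-C9 and C6-C7 are about equally far along, and C6-C9 and C8-C7 are about equally far along at the transition state of the substituted carbon at substituted carbon path. Where do they sit along the path? The transition state is early in both paths. And the products? The reaction energy in electronic energy between the separate, relaxed molecules of the two sides at ωB97M-V/def2-TZVP//B3LYP-D3(BJ)/def2-SVP in the gas phase on the substituted carbon at unsubstituted carbon path, -95.4 kcal/mol, and that on the substituted carbon at substituted carbon path, -94.6 kcal/mol, are about the same. Last, set beside all this the method used for the geometries: the barrier in electronic energy above the separated molecules at B3LYP-D3(BJ)/def2-SVP in the gas phase on the substituted carbon at unsubstituted carbon path, -2.9 kcal/mol, and that on the substituted carbon at substituted carbon path, -3.3 kcal/mol, are about the same.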